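Before any energy, what can the drawing itself vouch for? It shows `Clc1cccc([N:4]=[N+:1]=[N-:5])c1.CS(=O)(=O)[C:8]#[N:3]>>CS(=O)(=O)[c:8]1[n:4](-c2cccc(Cl)c2)[n:1][n:5][n:3]1`. On the azide side, N4 carries a phenyl ring with a chlorine on it, N1 holds the formal plus charge and N5, the open end of the chain, holds the formal minus charge. On the other side, C8 carries the methylsulfonyl group, and N3, at the other end of the triple bond, carries nothing else. Which bonds must form? The drawing names two, N4-C8 and N5-N3. In the product, N4 still bears the aryl ring and C8 still bears the sulfonyl group, and these two atoms now stand side by side. The new ring has five members, one carbon and four nitrogens. The step drawn here, read from left to right, is a 1,3-dipolar cycloaddition of an organic azide to a nitrile.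

The drawing leaves two things open. How high is the barrier of this step? And how far does that number differ from one level to another? The saddle point and the minima on both sides were optimised at B3LYP-D3(BJ)/def2-SVP, and every other level here is a single point on those geometries. The level is B3LYP-D3(BJ)/def2-SVP in the gas phase and the energies are given in electronic energy, unless something else is named; a barrier is counted from the separated molecules. For this step the calculation arrives at a barrier in electronic energy above the separated molecules at B3LYP-D3(BJ)/def2-SVP in the gas phase that comes to 9.5 kcal/mol. The step also has a reaction energy in electronic energy between the separate, relaxed molecules of the two sides at B3LYP-D3(BJ)/def2-SVP in the gas phase that comes to -38.2 kcal/mol.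

What is left when the dispersion term is taken out, with the basis set kept? The step then shows a barrier in electronic energy above the separated molecules at B3LYP/def2-SVP//B3LYP-D3(BJ)/def2-SVP in the gas phase that comes to 17.5 kcal/mol. Its energy balance is a reaction energy in electronic energy between the separate, relaxed molecules of the two sides at B3LYP/def2-SVP//B3LYP-D3(BJ)/def2-SVP in the gas phase that comes to -30.1 kcal/mol. What does the dispersion term do to the barrier? At B3LYP-D3(BJ)/def2-SVP, in electronic energy, the D3(BJ) dispersion term lowers the barrier, counted from the separated molecules, by 8.0 kcal/mol.

And if the basis set alone is exchanged? On those geometries the step has a barrier in electronic energy above the separated molecules at B3LYP-D3(BJ)/def2-TZVP//B3LYP-D3(BJ)/def2-SVP in the gas phase that comes to 16.0 kcal/mol. Beside it stands a reaction energy in electronic energy between the separate, relaxed molecules of the two sides at B3LYP-D3(BJ)/def2-TZVP//B3LYP-D3(BJ)/def2-SVP in the gas phase that comes to -29.5 kcal/mol. Set against B3LYP-D3(BJ)/def2-SVP, B3LYP-D3(BJ)/def2-TZVP//B3LYP-D3(BJ)/def2-SVP raises the barrier, counted from the separated molecules, by 6.5 kcal/mol, both in electronic energy in the gas phase.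

Another functional enters now, in two basis sets. Its first basis set yields a barrier in electronic energy above the separated molecules at M06-2X/6-311+G(d,p)//B3LYP-D3(BJ)/def2-SVP in the gas phase that comes to 15.9 kcal/mol. The step there has a reaction energy in electronic energy between the separate, relaxed molecules of the two sides at M06-2X/6-311+G(d,p)//B3LYP-D3(BJ)/def2-SVP in the gas phase that comes to -37.4 kcal/mol. Set against B3LYP-D3(BJ)/def2-SVP, M06-2X/6-311+G(d,p)//B3LYP-D3(BJ)/def2-SVP raises the barrier, counted from the separated molecules, by 6.4 kcal/mol, both in electronic energy in the gas phase.

What does its second basis set bring? On the same geometries the step comes out with a barrier in electronic energy above the separated molecules at M06-2X/def2-TZVP//B3LYP-D3(BJ)/def2-SVP in the gas phase that comes to 20.3 kcal/mol. Beside it stands a reaction energy in electronic energy between the separate, relaxed molecules of the two sides at M06-2X/def2-TZVP//B3LYP-D3(BJ)/def2-SVP in the gas phase that comes to -33.9 kcal/mol. Set against B3LYP-D3(BJ)/def2-SVP, M06-2X/def2-TZVP//B3LYP-D3(BJ)/def2-SVP raises the barrier, counted from the separated molecules, by 10.8 kcal/mol, both in electronic energy in the gas phase.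

One functional remains to be asked. On those geometries the step shows a barrier in electronic energy above the separated molecules at PBE0-D3(BJ)/def2-TZVP//B3LYP-D3(BJ)/def2-SVP in the gas phase that comes to 15.0 kcal/mol. The step there has a reaction energy in electronic energy between the separate, relaxed molecules of the two sides at PBE0-D3(BJ)/def2-TZVP//B3LYP-D3(BJ)/def2-SVP in the gas phase that comes to -40.2 kcal/mol. Set against B3LYP-D3(BJ)/def2-SVP, PBE0-D3(BJ)/def2-TZVP//B3LYP-D3(BJ)/def2-SVP raises the barrier, counted from the separated molecules, by 5.5 kcal/mol, both in electronic energy in the gas phase.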